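The bonds to be made in `CC[C:3]#[N+:4][O-:8].O=C[C:5](Cl)=[CH2:9]>>CC[C:3]1=[N:4][O:8][CH2:9][C@@:5]1(Cl)C=O` are C3-C5 and O8-C9; no bond is drawn as broken outright, and the other changes are changes of bond order.

The step drawn here, read from left to right, is a 1,3-dipolar cycloaddition of a nitrile oxide to an alkene.

The dipole is `CC[C:3]#[N+:4][O-:8]`, propanenitrile oxide, a linear chain in which C3 is triply bonded to N4 and N4 is singly bonded to O8. The drawn structure has a formal positive charge on N4 and a formal negative charge on O8. C3 bears an ethyl group as its one substituent, while N4 and O8 bear none. The alkene is `[CH2:9]=[C:5](Cl)C=O`, whose double bond joins C5 and C9. C5 carries two substituents, a chlorine atom and a formyl group, so the formyl carbon stands next to a reacting atom. C9 is a methylene end with two hydrogens and no other substituent.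

The pairing of the ends is read from the labels: the carbon end of the dipole, C3, bonds to the substituted alkene carbon, C5, and the oxygen end, O8, bonds to the methylene carbon, C9. The product `CC[C:3]1=[N:4][O:8][CH2:9][C@@:5]1(Cl)C=O` contains a ring of five atoms, running C3, N4, O8, C9, C5 and back to C3. In this ring C3-N4 drops to a double bond and C5-C9 drops to a single bond, and the formal charges on N4 and O8 are gone. N4-O8 is drawn as a single bond on both sides of the arrow.

The substituents stay where they were. The ethyl group remains on C3, and the chlorine atom and the formyl group remain on C5. C5 now has four different neighbours, namely C3, C9, chlorine and the formyl carbon, and it is drawn as a stereocentre of one configuration. C9 keeps its two hydrogens and lies between O8 and C5.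

At the saddle point the reacting atoms form a ring of five atoms, and the carbonyl of the formyl group lies s-trans to the reacting C5-C9 double bond. The path from there has been traced down to both ends. How far have C3-C5 and O8-C9 come at the saddle point?

A bond's progress is the share made of its change in Wiberg bond order from end to end of the path; the energies, electronic, in the gas phase, at B3LYP-D3(BJ)/def2-SVP, count from the complex of the two partners.

This step's barrier is 15.2 kcal/mol and its reaction energy -26.5 kcal/mol.

At the saddle point C3-C5 measures 2.23 Å (bond order 0.27) and O8-C9 measures 2.06 Å (bond order 0.36).

The 1,461 steps of its class, computed alike, have a median of 26% for how far the two forming bonds have come at the saddle point, and eight of ten lie between 21% and 31%; here it is 33% on the mean: this step lies over the upper end of that span.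

Up to a reaction energy of -34.6 kcal/mol, their median, these steps make up the more downhill half, with saddle points at a median of 24%; the other half at 29%: in this class the bonds have come less far at the saddle points of the more downhill steps; this step is of the less downhill half.

From class to class: of the 87 classes computed alike, the third whose median reaction energies are the most downhill (-107.9 kcal/mol to -31.5 kcal/mol) has its classes' saddle points at a median of 27%, the middle third 39%, the third at the uphill end (-9.5 kcal/mol to +39.7 kcal/mol) 51%; this step's class, at -34.6 kcal/mol, is of the first third; for related steps textbooks know this direction, the more downhill the earlier the saddle point, as the Hammond postulate.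

On a next step of this step's class allow for 5 points to either side of the class's median: eight of ten or more of its steps lie within that; less far the more downhill that next step is. With the geometries unchanged, a better level, ωB97M-V/def2-TZVP, gives this step a reaction energy of -34.5 kcal/mol. At ωB97M-V/def2-TZVP the median reaction energy for this step's class would be about -45 kcal/mol in place of -34.6 kcal/mol.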